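`[N-:1]=[N+:7]=[O:6].C[C:3](C1CCCC1)=[CH2:5]`

A methyl group and a cyclopentyl ring sit on C3 of the alkene, while the neighbouring C5, joined to C3 by the double bond, is a methylene end with two hydrogens. Nitrous oxide is a chain of three atoms, N1, N7 and O6, with a formal positive charge on the central N7 and a formal negative charge on the terminal N1; O6 is the other terminus and bears no substituent. The reaction as drawn is `[N-:1]=[N+:7]=[O:6].C[C:3](C1CCCC1)=[CH2:5]>>C[C@:3]1(C2CCCC2)[O:6][N:7]=[N:1][CH2:5]1`. As drawn, from left to right, this step is a 1,3-dipolar cycloaddition of nitrous oxide to an alkene. Two bonds form: O6-C3 joins the oxygen end of nitrous oxide to the substituted alkene carbon, and N1-C5 joins its nitrogen end to the methylene carbon. C3-C5 drops to a single bond, and O6-N7 drops to a single bond. The product holds a new five-membered ring in which no atom carries a formal charge; C3 now bears O6 beside the methyl group and the cyclopentyl ring, and C5 bears N1 and its two hydrogens. Both barriers are electronic energies in the gas phase, counted from the separated molecules, on geometries from B3LYP-D3(BJ)/def2-SVP. Between B3LYP-D3(BJ)/def2-SVP and B3LYP-D3(BJ)/def2-TZVP this step's barrier moves by +3.3 kcal/mol: from 21.2 kcal/mol to 24.5 kcal/mol. The class's own record, 284 steps computed alike: a median move of +3.4 kcal/mol, eight of ten from +3.0 kcal/mol to +4.0 kcal/mol: this step lies inside that span. The class's median added to the barrier at B3LYP-D3(BJ)/def2-SVP estimates the barrier at B3LYP-D3(BJ)/def2-TZVP for a next step computed alike, 0.6 kcal/mol being the allowance: in eight of ten cases or more a counted step stayed within the allowance. Left as it stands, this step's 21.2 kcal/mol at B3LYP-D3(BJ)/def2-SVP lies 3.3 kcal/mol from its barrier at B3LYP-D3(BJ)/def2-TZVP; the sum with the median, 24.6 kcal/mol, is 0.1 kcal/mol off, within the allowance. This step is itself among the 284 steps counted.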